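I start with what is drawn. The reactant is `C[C:6](/N=C\[CH:2]([C:9]#N)[NH2:1])=[O:7]`. C2 carries three things that matter here: the amino nitrogen N1, the cyano carbon C9, and the imine carbon of the chain. At the other end of that chain sits an acetyl group. Its carbonyl carbon is C6, its oxygen is O7, and C6 also holds a methyl group and the imine nitrogen. H1 is one of the hydrogens on N1.

Now the product, `[H]/[N:1]=[CH:2]/C=N\[C:6](C)([OH:7])[C:9]#N`. The cyano group has moved. I list the changes one by one. C6-C9 forms. C2-C9 breaks. O7-H1 forms. N1-H1 breaks. C2-N1 rises to a double bond. C6-O7 drops to a single bond. The cyano group goes from C2 to C6, and the hydrogen goes from N1 to O7. I count the reacting atoms around the loop: N1, C2, C9, C6, O7, H1. That is a ring of six atoms at the transition state.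

My questions are these. Do the cyano shift and the hydrogen shift run side by side, or one behind the other? Where on the path does the transition state lie? How high is the barrier?

I fix my terms: by bond order is meant the Wiberg bond order in the IAO basis, by charge the IAO charge. For the energies, the level is B3LYP-D3(BJ)/def2-SVP in the gas phase and the energies are given in electronic energy, unless something else is named; a barrier is counted from the minimum at the reactant end of the path.

I look at the start of the bond-changing stretch and ask where C9 and H1 stand relative to their old and new partners. The calculation gives this much: 3% into the stretch of the path in which the bonds change, the electronic energy at B3LYP-D3(BJ)/def2-SVP in the gas phase stands at 13.7 kcal/mol above the minimum at the reactant end of the path; C6-C9 is 2.38 Å long (bond order 0.05), O7-H1 is 1.81 Å long (0.06), C2-C9 is 1.57 Å long (0.93), N1-H1 is 1.02 Å long (0.85).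

Next I want the sequence of the two transfers. For the old bond of the cyano group against the new bond of the hydrogen, the calculation finds that along the path O7-H1 lags behind C2-C9. For the two bonds that break, along the path N1-H1 lags behind C2-C9. And the two bonds to H1 among themselves? Here along the path N1-H1 and O7-H1 change together.

Now the top. According to the calculation, the transition state lies at 62% of the stretch of the path in which the bonds change. The calculation puts on this path a barrier of 52.7 kcal/mol in electronic energy above the minimum at the reactant end of the path at B3LYP-D3(BJ)/def2-SVP in the gas phase. On the same geometries the calculation also gives a barrier of 55.2 kcal/mol in electronic energy above the minimum at the reactant end of the path at ωB97M-V/def2-TZVP//B3LYP-D3(BJ)/def2-SVP in the gas phase.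

One more look, beyond the top. What I want to see there is H1 between N1 and O7, and how C9 sits between C2 and C6. By the calculation, 74% into the stretch of the path in which the bonds change, the electronic energy at B3LYP-D3(BJ)/def2-SVP in the gas phase stands at 48.0 kcal/mol above the minimum at the reactant end of the path; C6-C9 is 1.74 Å long (bond order 0.73), O7-H1 is 1.22 Å long (0.45), C2-C9 is 2.21 Å long (0.17), N1-H1 is 1.29 Å long (0.43).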